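`c1c(C)nc(-c2c(cc(c([c:6]2)N(C(c2ccc(OCc3ncccc3)cc2)=O)C[CH:9]=[CH2:8])C)C)s1`

How close must C9 come to C6 at the transition state? I write the step down: `c1c(C)nc(-c2c(cc(c([c:6]2)N(C(c2ccc(OCc3ncccc3)cc2)=O)C[CH:9]=[CH2:8])C)C)s1>>c12N(C[C@H:9]([c:6]1c(-c1scc(n1)C)c(C)cc2C)[CH2:8])C(c1ccc(cc1)OCc1ccccn1)=O`. As drawn, the step is an attack of an aryl radical on an allyl group that makes a five-membered ring.

I read the reactant. C6 is the radical centre, a carbon of the benzene ring. One neighbour of C6 carries the methylthiazole ring. The other neighbour carries the nitrogen. That nitrogen holds the carbonyl of the amide and the allyl group. In the allyl group, a methylene joins the nitrogen to C9, and C9 is double-bonded to the terminal C8.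

I count the changes now. C9-C6 forms. C8-C9 becomes a single bond. No bond breaks as drawn. In the product, C8 carries the radical as a methylene on C9, and C9 is a ring atom.

That leaves me four questions. How long is the new bond at the transition state? How much has the double bond stretched there? What is the barrier? Where does the step finish? I take them one at a time.

I look at the new bond. The calculation finds C9-C6 at 2.28 Å at the saddle, against a C9-C6 distance of 1.53 Å at the product end. I turn to the old double bond. For C8-C9 I line up a C8-C9 distance of 1.32 Å at the start of the path, a C8-C9 distance of 1.35 Å in the transition structure and a C8-C9 distance of 1.48 Å in the path's last minimum.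

I move on to the energies. For these, gas-phase electronic energy is meant, counted from the path's first minimum. OrbMol v2 (a neural network potential) supplied energies and geometries.

How high, then? This closure has a barrier of 3.0 kcal/mol. And where does the step finish? I find a reaction energy of -31.7 kcal/mol, between the path's two minima. The barrier rests on a single starting conformer. The potential aims to copy ωB97M-V with def2-TZVPD.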